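A: The forecaster saw the structures and the bonds that change, and it saw no number from the calculation. Here is the step: `Fc1cccc(F)c1N1C(=O)[c:5]2[cH:12][cH:2][c:3]([O:11][CH2:7][CH:4]=[CH2:6])[cH:10][c:9]2C1=O>>[CH2:6]([C@@H:10]1[C:3]([CH:2]=[CH:12][C:5]2C(=O)N(C([C:9]1=2)=O)c1c(cccc1F)F)=[O:11])[CH:4]=[CH2:7]`

B: What is drawn?

A: The change drawn is a Claisen shift of an allyl aryl ether.

B: Read the structures for me.

A: In the reactant an allyl chain hangs on O11: C7 is bonded to O11, and C4 and C6 form the alkene. O11 sits on ring carbon C3, and C10 is a ring neighbour of C3. C9 and C5 are the fusion carbons of a five-membered imide ring, whose nitrogen carries a difluorophenyl group. In the product C6-C10 forms and C7-O11 breaks. O11-C3 rises to a double bond, C4-C7 turns into a double bond, and C6-C4 becomes single.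

B: How did the forecaster reason toward a barrier?

A: The forecaster reasoned that the ring would largely lose its benzene stabilisation at the saddle point. It expected the carbon-oxygen bond to be substantially broken there as well.

B: And the imide?

A: The forecaster argued that the two carbonyl groups would withdraw electron density from the ring. It reasoned that this would help a polarised transition state. It expected the electron-poor aryl group to be a better leaving fragment. The forecaster concluded that the barrier should sit slightly below that of the unsubstituted allyl aryl ether.

B: And the two drawn bonds?

A: The forecaster judged that C6-C10 would be slightly longer than C7-O11. It thought that C10 would be a reluctant partner, and it reasoned that the electron-poor ring would favour a looser arrangement.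

B: What does the calculation say?

A: The scale is gas-phase electronic energy, from the starting minimum, unless said otherwise. A neural network potential named OrbMol v2 provided the geometries and energies.

B: How high is the climb?

A: The computation shows a 38.9 kcal/mol barrier. The blind forecast of 34.0 kcal/mol for the barrier lay 4.9 kcal/mol too low. One initial conformer stands behind the barrier.

B: And the energy of the product?

A: The step comes with a reaction energy that comes to 11.6 kcal/mol from one end of the path to the other.

B: What does the saddle point look like?

A: Bond orders are Wiberg's, computed with GFN2-xTB. The two drawn bonds show a C6-C10 bond order of 0.35 at the saddle point and a C7-O11 bond order of 0.31.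

B: And the allyl chain with its oxygen?

A: Those bonds carry an O11-C3 bond order of 1.46, a C4-C7 bond order of 1.49 and a C6-C4 bond order of 1.45.

B: The ring?

A: The bonds around C3 and C10 come in with a C3-C10 bond order of 1.18, a C9-C10 bond order of 1.26 and a C3-C2 bond order of 1.18. Two other ring bonds show a C2-C12 bond order of 1.60 and a C5-C9 bond order of 1.46.

B: Now the lengths. What about C7-O11?

A: The optimised reactant has a C7-O11 distance of 1.43 Å at the path's start. Next comes a C7-O11 distance of 2.08 Å in the transition state. The guess of 2.20 Å for C7-O11 lay 0.12 Å too long.

B: And C6-C10?

A: The optimised product has C6-C10 measuring 1.56 Å at the product end. Beside it stands a C6-C10 distance of 2.14 Å at the transition state. The forecast of 2.30 Å for C6-C10 ended up 0.16 Å too long. The potential approximates ωB97M-V with def2-TZVPD. The energy of the saddle point was lowered by three tenths of a kcal/mol, a correction fitted to DFT on related steps.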